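`Fc1ccc([C:1]#[N+:4][O-:6])cc1.C1CC1[C:5]#[CH:7]`

Two bonds have to be made, C1-C7 and O6-C5, in `Fc1ccc([C:1]#[N+:4][O-:6])cc1.C1CC1[C:5]#[CH:7]>>Fc1ccc(-[c:1]2[n:4][o:6][c:5](C3CC3)[cH:7]2)cc1`, and none has to be broken outright. C1-N4 and C7-C5 stand as triple bonds on the left and as ring bonds on the right. As drawn, from left to right, this step is a 1,3-dipolar cycloaddition of a nitrile oxide to an alkyne. C1 carries the fluorophenyl group, C5 carries the cyclopropyl group, and C7 is the terminal carbon with its hydrogen. O6 is joined to N4 and N4 to C1, so closing both new bonds builds a ring of five atoms from C1, N4, O6, C5 and C7.

What, then, is the barrier of this step? One saddle point carries several numbers, so which number belongs to which kind of energy? How far does the figure move with the level of theory, and how far with the medium around the molecules?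

What follows is electronic energy at ωB97M-V/def2-TZVP on geometries from B3LYP-D3(BJ)/def2-SVP in the gas phase wherever nothing else is named, with each barrier counted from the separated molecules. On that footing the calculation finds a barrier in electronic energy above the separated molecules at ωB97M-V/def2-TZVP//B3LYP-D3(BJ)/def2-SVP in the gas phase that comes to 14.7 kcal/mol. Zero-point energy comes next, with a barrier in electronic energy with zero-point energy above the separated molecules at ωB97M-V/def2-TZVP//B3LYP-D3(BJ)/def2-SVP in the gas phase that comes to 15.0 kcal/mol as the result. Enthalpy brings a barrier in enthalpy above the separated molecules at ωB97M-V/def2-TZVP//B3LYP-D3(BJ)/def2-SVP in the gas phase that comes to 14.9 kcal/mol.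

The free energy of activation is the free-energy difference between the saddle point and the separated reactants, each in its standard state, at the chosen temperature. The harmonic treatment yields a barrier in free energy (harmonic, 1 atm) above the separated molecules at ωB97M-V/def2-TZVP//B3LYP-D3(BJ)/def2-SVP in the gas phase that comes to 26.1 kcal/mol. Treating the low modes after Grimme yields a barrier in free energy (low modes after Grimme, 1 atm) above the separated molecules at ωB97M-V/def2-TZVP//B3LYP-D3(BJ)/def2-SVP in the gas phase that comes to 27.5 kcal/mol. A change of standard state then leads to a barrier in free energy (harmonic, 1 M) above the separated molecules at ωB97M-V/def2-TZVP//B3LYP-D3(BJ)/def2-SVP in the gas phase that comes to 24.2 kcal/mol in the harmonic treatment. With the low modes after Grimme, the same change leads to a barrier in free energy (low modes after Grimme, 1 M) above the separated molecules at ωB97M-V/def2-TZVP//B3LYP-D3(BJ)/def2-SVP in the gas phase that comes to 25.6 kcal/mol.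

The same geometries can also carry other levels of theory. Keeping the structures of the saddle point and of the minima on both sides as B3LYP-D3(BJ)/def2-SVP gave them, the barrier in electronic energy above the separated molecules in the gas phase is 10.6 kcal/mol at B3LYP-D3(BJ)/def2-SVP, 12.8 kcal/mol at B3LYP-D3(BJ)/def2-TZVP, 15.5 kcal/mol at ωB97X-D/6-311+G(d,p) and 14.7 kcal/mol at ωB97M-V/def2-TZVP. Two of these comparisons can be written as shifts. A change of basis set alone comes first, and in electronic energy in the gas phase, the change from B3LYP-D3(BJ)/def2-SVP to B3LYP-D3(BJ)/def2-TZVP//B3LYP-D3(BJ)/def2-SVP raises the barrier, counted from the separated molecules, by 2.2 kcal/mol. A change of both functional and basis set comes next, and in electronic energy in the gas phase, the change from B3LYP-D3(BJ)/def2-SVP to ωB97X-D/6-311+G(d,p)//B3LYP-D3(BJ)/def2-SVP raises the barrier, counted from the separated molecules, by 4.9 kcal/mol.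

The medium is the last variation. Going from the gas phase to a conductor-like polarizable continuum model of acetonitrile at B3LYP-D3(BJ)/def2-SVP, in electronic energy, raises the barrier, counted from the separated molecules, by 1.7 kcal/mol; going from the gas phase to the SMD (solvation model based on density) continuum model of acetonitrile at B3LYP-D3(BJ)/def2-SVP, in electronic energy, raises the barrier, counted from the separated molecules, by 1.7 kcal/mol. The second solvent gets the same two treatments. Going from the gas phase to a conductor-like polarizable continuum model of toluene at B3LYP-D3(BJ)/def2-SVP, in electronic energy, moves the barrier, counted from the separated molecules, by 1.0 kcal/mol, which counts as about the same; going from the gas phase to the SMD (solvation model based on density) continuum model of toluene at B3LYP-D3(BJ)/def2-SVP, in electronic energy, raises the barrier, counted from the separated molecules, by 1.6 kcal/mol.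

The step ends with a reaction energy of -74.7 kcal/mol in electronic energy between the minima at the two ends of the path at B3LYP-D3(BJ)/def2-SVP in the gas phase. The same path shows a reaction energy of -79.8 kcal/mol in electronic energy between the minima at the two ends of the path at ωB97M-V/def2-TZVP//B3LYP-D3(BJ)/def2-SVP in the gas phase.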